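`C[C:6](C)(C=O)[C:3](=[O:7])[N-:8][Cl:1]`

The carbonyl carbon C3 of the reactant `C[C:6](C)(C=O)[C:3](=[O:7])[N-:8][Cl:1]` carries the oxygen O7 and the negatively charged nitrogen N8, and N8 carries the chlorine Cl1. On its other side C3 is bonded to C6, a carbon with two methyl groups and an aldehyde group on it. In the product `C[C:6](C)(C=O)[N:8]=[C:3]=[O:7]` these three groups stay on C6, but C6 stands on N8, and C3 is bonded to N8 and O7 alone; Cl1 has gone off as the ion `[Cl-]`. With the labels, the reaction as drawn is `C[C:6](C)(C=O)[C:3](=[O:7])[N-:8][Cl:1]>>C[C:6](C)(C=O)[N:8]=[C:3]=[O:7].[Cl-:1]`. The step drawn here, read from left to right, is a Hofmann rearrangement of an N-haloamide anion to an isocyanate and a halide ion. Read off the two sides, one bond forms and two break: C6-N8 forms, C6-C3 breaks and N8-Cl1 breaks. C3-N8 rises to a double bond. C6 moves from C3 to N8 with its three groups, and the formal negative charge passes from N8 to the chlorine. N8 takes part in two of the three redrawn bonds, and so does C6. The drawn structures leave three things open: the height of the barrier, the place of the transition state, and the sequence of the bond changes.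

Now the path from the reactant end. The setting, unless another is named: electronic energy, B3LYP-D3(BJ)/ma-def2-SVP (with p functions on hydrogen), a conductor-like polarizable continuum model of water, with a barrier measured from the minimum at the reactant end of the path; the geometries were optimised in that medium too. By bond order is meant the Wiberg bond order in the IAO basis, by charge the IAO charge. The bonds to look at are C6-N8, C6-C3 and N8-Cl1. The point at 3% of the stretch of the path in which the bonds change has an electronic energy at B3LYP-D3(BJ)/ma-def2-SVP (with p functions on hydrogen) in a conductor-like polarizable continuum model of water of 5.0 kcal/mol above the minimum at the reactant end of the path, with 2.34 Å for C6-N8 (bond order 0.04), 1.62 Å for C6-C3 (0.81), 1.99 Å for N8-Cl1 (0.82). How high is the barrier of this step? The calculation gives a 13.8 kcal/mol barrier at B3LYP-D3(BJ)/ma-def2-SVP (with p functions on hydrogen) in a conductor-like polarizable continuum model of water, in electronic energy, above the minimum at the reactant end of the path. Beside it stands a 22.1 kcal/mol barrier at ωB97M-V/def2-TZVP//B3LYP-D3(BJ)/ma-def2-SVP (with p functions on hydrogen) in a conductor-like polarizable continuum model of water, in electronic energy, above the minimum at the reactant end of the path. Where does the transition state lie? The transition state comes at 30% of the stretch of the path in which the bonds change. How far have the three bonds changed at that place? At the transition state the three forming and breaking bonds stand, on average, at 42% of their change in bond order; under 40% counts as early and over 60% as late, so it is central; the per cent of the stretch measures something else, the place on the way. Do the bonds change together or one after the other? Along the path C6-N8 lags behind N8-Cl1. Each bond has its own place on the stretch: N8-Cl1 reaches half of its change at 26% of the stretch of the path in which the bonds change, C6-C3 reaches half of its change at 32% of that stretch, and C6-N8 reaches half of its change at 56% of that stretch. Next the bond to look at is C6-N8, the new bond between the carbon and the nitrogen. The point at 98% of the stretch of the path in which the bonds change has an electronic energy at B3LYP-D3(BJ)/ma-def2-SVP (with p functions on hydrogen) in a conductor-like polarizable continuum model of water of 27.0 kcal/mol below the minimum at the reactant end of the path, with 1.52 Å for C6-N8 (bond order 0.84), 2.22 Å for C6-C3 (0.04), 3.11 Å for N8-Cl1 (0.01). At 98% of that stretch the path is not yet at its end: the energy there lies 15.8 kcal/mol above the minimum at the product end of the path. The step has a -42.8 kcal/mol reaction energy at B3LYP-D3(BJ)/ma-def2-SVP (with p functions on hydrogen) in a conductor-like polarizable continuum model of water, in electronic energy, between the minima at the two ends of the path. On the same geometries the more reliable ωB97M-V/def2-TZVP gives this step a reaction energy of -35.5 kcal/mol.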